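Student: Here is the step, `CC[C@@H:1](C(C)(C)C)[C:6](=O)[CH:4]=[N+:5]=[N-:8]>>CC[C@@H:1](C(C)(C)C)[CH:4]=[C:6]=O.[N:5]#[N:8]`. How high is its barrier, and what does its transition state look like?

Tutor: The forecaster pictured a single bridged movement, in which C1 would pass from C6 to C4 while dinitrogen left. As drawn, from left to right, this step is a Wolff rearrangement.

Let us read the drawing together. C1 carries a hydrogen, an ethyl group and a tert-butyl group, and in the reactant it is bonded to the carbonyl carbon C6. C6 is joined to C4, which bears one hydrogen and the diazo nitrogens N5 and N8. In the product C1 sits on C4, and C6 keeps its oxygen. Three bonds are made or broken: C1-C4 forms, C1-C6 breaks and C4-N5 breaks. C6-C4 rises to a double bond, N5-N8 rises to a triple bond, and N5 and N8 leave as dinitrogen.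

What would somebody expect from that drawing alone? The forecaster expected C1 to move readily, since a branched carbon with those two groups should bear partial positive character well. It thought the single hydrogen on C4 would leave the approach of C1 open. The forecaster argued that dinitrogen would be an excellent leaving group and that its departure would be the main driving force. The forecaster reasoned that the step would still be an intramolecular rearrangement of a fairly stable conjugated diazo ketone, so it guessed a definite figure for the barrier.

At the saddle point the forecaster expected C4-N5 to be considerably stretched but not yet gone. It expected C1-C4 to be a long partial bond, with C1-C6 only partly loosened. It guessed a figure for C4-N5 and a figure for C1-C4. The forecaster concluded that nitrogen loss would be well on and the new carbon-carbon bond partly made, and that the transition state would be central.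

That is the forecast. Now let us go through the calculation one item at a time, starting with the distances and keeping the energy for afterwards.

Take the bond to nitrogen. The calculation has C4-N5 at 1.31 Å at the reactant end of the path and C4-N5 at 2.17 Å at the transition state. The forecast of 1.85 Å for C4-N5 came out 0.32 Å too short.

The new carbon-carbon bond comes next. Its two reference points are C1-C4 at 1.52 Å at the product end of the path and C1-C4 at 2.24 Å at the transition state. The forecast of 2.05 Å for C1-C4 came out 0.19 Å too short.

The third distance belongs to C1-C6, with C1-C6 at 1.53 Å at the reactant end of the path and C1-C6 at 1.59 Å at the transition state. Keep those three distances in mind while we turn to the energy.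

Energies are given in electronic energy at B3LYP-D3(BJ)/def2-TZVP//B3LYP-D3(BJ)/def2-SVP in the gas phase, unless something else is named, and a barrier is counted from the reactant at its lowest located minimum. For this step the calculation gives a barrier in electronic energy above the reactant at its lowest located minimum at B3LYP-D3(BJ)/def2-TZVP//B3LYP-D3(BJ)/def2-SVP in the gas phase that comes to 37.4 kcal/mol. The blind forecast of 27.0 kcal/mol for the barrier in electronic energy above the reactant at its lowest located minimum at B3LYP-D3(BJ)/def2-TZVP//B3LYP-D3(BJ)/def2-SVP in the gas phase came out 10.4 kcal/mol too low. The step as a whole comes with a reaction energy in electronic energy between the separate, relaxed molecules of the two sides at B3LYP-D3(BJ)/def2-TZVP//B3LYP-D3(BJ)/def2-SVP in the gas phase that comes to -27.2 kcal/mol.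

Now your second question, the look of the transition state. How far has each bond come? By bond order is meant the Wiberg bond order in the IAO basis, by charge the IAO charge, at B3LYP-D3(BJ)/def2-SVP. The three bonds that are made or broken carry a C4-N5 bond order of 0.23 at the transition state, a C1-C4 bond order of 0.16 and a C1-C6 bond order of 0.81. The two bonds between the remaining pairs of atoms carry a C6-C4 bond order of 1.35 and an N5-N8 bond order of 2.95.

Charges give a second view of the same region. On the nitrogen side the calculation has N5 with a charge of 0.26 e at the reactant end of the path and N5 with a charge of 0.05 e at the transition state. Its neighbour C4 has C4 with a charge of -0.29 e at the reactant end of the path and C4 with a charge of -0.23 e at the transition state.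

Counted as progress, C4-N5 has made 83% of its change in bond order, while C1-C4 has made 16% of its change in bond order. Likewise, C1-C6 has made 15% of its change in bond order. On average the three forming and breaking bonds stand at 38% of their change in bond order, and the structure shows a synchronicity of 0.41 at the transition state. C4-N5 is further along than C1-C4 at the transition state, and C4-N5 is further along than C1-C6 at the transition state. Along the path C4-N5 changes before C1-C4, and along the path C4-N5 changes before C1-C6. The path has a single stage. The blind forecast that the transition state would be central does not hold: the transition state is early.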